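In `C[C:8]#[N+:3][O-:7].CC(=O)/[CH:2]=[CH:4]/C(F)(F)F>>CC(=O)[C@@H:2]1[C:8](C)=[N:3][O:7][C@H:4]1C(F)(F)F`, a methyl group sits on C8, an acetyl group on C2 and a trifluoromethyl group on C4, and C2 and C4 each also carry one hydrogen.

The step drawn here, read from left to right, is a 1,3-dipolar cycloaddition of a nitrile oxide to an alkene.

What is each molecule? The nitrile oxide is the chain of C8, N3 and O7, with a triple bond between C8 and N3, a positive formal charge on N3 and a negative formal charge on O7. The alkene has its double bond between C2 and C4, with the acetyl and trifluoromethyl groups drawn trans across it.

Which bonds change? Two bonds form: C8-C2 and O7-C4. The nitrile carbon C8 joins the alkene carbon with the acetyl group, and O7 joins the one with the trifluoromethyl group. C2-C4 drops to a single bond, and C8-N3 drops to a double bond.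

What is the product? It is one molecule with a five-membered ring of C2, C8, N3, O7 and C4. It has no formal charges, and C2 and C4 are drawn as stereocentres.

A solvent model enters by single points alone, on the geometries optimised in the gas phase; every barrier here is an electronic energy at B3LYP-D3(BJ)/def2-SVP; the zero of every barrier is the separated molecules.

From the gas phase to a conductor-like polarizable continuum model of acetonitrile this step's barrier goes from 3.8 kcal/mol to 6.3 kcal/mol, and the shift is +2.5 kcal/mol.

In the class as counted, 1,540 steps, eight of ten shifts lie from +0.8 kcal/mol to +3.0 kcal/mol, around a median of +1.6 kcal/mol; this step is one of the counted; it lies within that span.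

Where a further step of this class comes in, the class's rule gives that step's barrier in the conductor-like model of acetonitrile as the one in the gas phase plus 1.6 kcal/mol, in most cases within 1.4 kcal/mol, the farthest that the span runs from its median; what the margin covers is the shift's spread among the counted steps, not a model's error; more than half of the median shift is margin here (1.4 kcal/mol of 1.6 kcal/mol): the direction carries to a further step, the size much less so.

Taking this step as the case, 3.8 kcal/mol plus 1.6 kcal/mol is 5.4 kcal/mol; the calculation in the conductor-like model of acetonitrile gives 6.3 kcal/mol, so that 0.9 kcal/mol lies between the two, inside the margin; had nothing been added, 2.5 kcal/mol would lie between the two.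

How often such an estimate holds was counted on some computed cases of the class; for further cases it may hold less often.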